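`COC(=O)[C:2]1=[CH:5][C@@H:6]2[C@@H](c3cccs3)C[C@H:3]1[O:8][C:7]2=O`

Start with what you can read off the drawing. The ester group sits on C2, and C2 is double-bonded to C5. Next to C2 stands C3, which carries the ring oxygen O8. C5 is bonded to C6, which carries the carbonyl carbon C7, and the thiophene ring sits on the carbon next to C6. O8 and C7 are joined, so they form a lactone bridge between C3 and C6.

Here is the step: `COC(=O)[C:2]1=[CH:5][C@@H:6]2[C@@H](c3cccs3)C[C@H:3]1[O:8][C:7]2=O>>COC(=O)[C:2]1=[CH:3]C[C@H](c2cccs2)[CH:6]=[CH:5]1.O=[C:7]=[O:8]`. As drawn, from left to right, this step is a retro-Diels-Alder loss of carbon dioxide from the bicyclic adduct of a 2-pyrone and an alkene.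

What changes? C6-C7 breaks and C3-O8 breaks, and O8 and C7 leave as carbon dioxide. In the ring, C5-C2 drops to a single bond, while C6-C5 and C2-C3 each rise to a double bond, as does C7-O8 in the departing carbon dioxide.

How high should the barrier be? The forecaster reasoned that the lactone bridge would make this loss easier than in an all-carbon bicycle. It thought the barrier would hang on how much of the new diene conjugation was already felt at the transition state. And the overall energy? The forecaster expected a clear release of energy from the conjugated diene and the very stable carbon dioxide. It reasoned that the loss of two sigma bonds would stand against that.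

Now you need a convention: the level is ωB97M-V/def2-TZVP//B3LYP-D3(BJ)/def2-SVP in the gas phase and the energies are given in electronic energy, unless something else is named; a barrier is counted from the reactant at its lowest located minimum. The calculation arrives at a 39.3 kcal/mol barrier in electronic energy above the reactant at its lowest located minimum at ωB97M-V/def2-TZVP//B3LYP-D3(BJ)/def2-SVP in the gas phase. The blind forecast of 31.0 kcal/mol for the barrier in electronic energy above the reactant at its lowest located minimum at ωB97M-V/def2-TZVP//B3LYP-D3(BJ)/def2-SVP in the gas phase lies 8.3 kcal/mol under the calculated value.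

That was the bare electronic energy, so go on to the next kind. Zero-point energy is the vibrational energy a molecule keeps even in its lowest state. With that term included, you reach a 36.4 kcal/mol barrier in electronic energy with zero-point energy above the reactant at its lowest located minimum at ωB97M-V/def2-TZVP//B3LYP-D3(BJ)/def2-SVP in the gas phase. Enthalpy brings a 36.8 kcal/mol barrier in enthalpy above the reactant at its lowest located minimum at ωB97M-V/def2-TZVP//B3LYP-D3(BJ)/def2-SVP in the gas phase. Free energy brings a 36.2 kcal/mol barrier in free energy (harmonic, 1 atm) above the reactant at its lowest located minimum at ωB97M-V/def2-TZVP//B3LYP-D3(BJ)/def2-SVP in the gas phase. A different treatment of the low modes yields a 36.1 kcal/mol barrier in free energy (low modes after Grimme, 1 atm) above the reactant at its lowest located minimum at ωB97M-V/def2-TZVP//B3LYP-D3(BJ)/def2-SVP in the gas phase. Changing the standard state gives a 36.2 kcal/mol barrier in free energy (harmonic, 1 M) above the reactant at its lowest located minimum at ωB97M-V/def2-TZVP//B3LYP-D3(BJ)/def2-SVP in the gas phase and a 36.1 kcal/mol barrier in free energy (low modes after Grimme, 1 M) above the reactant at its lowest located minimum at ωB97M-V/def2-TZVP//B3LYP-D3(BJ)/def2-SVP in the gas phase.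

Now keep the geometries and change the method. With the saddle point and the minima on both sides kept as optimised at B3LYP-D3(BJ)/def2-SVP, the barrier in electronic energy above the reactant at its lowest located minimum in the gas phase comes to 32.4 kcal/mol at B3LYP-D3(BJ)/def2-SVP, 39.4 kcal/mol at M06-2X/6-311+G(d,p), 39.8 kcal/mol at M06-2X/def2-TZVP, 37.7 kcal/mol at PBE0-D3(BJ)/def2-SVP and 39.3 kcal/mol at ωB97M-V/def2-TZVP. Which way do these differences go? Going from B3LYP-D3(BJ)/def2-SVP to PBE0-D3(BJ)/def2-SVP//B3LYP-D3(BJ)/def2-SVP, in electronic energy in the gas phase, raises the barrier, counted from the reactant at its lowest located minimum, by 5.3 kcal/mol. Then the other two: going from B3LYP-D3(BJ)/def2-SVP to M06-2X/6-311+G(d,p)//B3LYP-D3(BJ)/def2-SVP, in electronic energy in the gas phase, raises the barrier, counted from the reactant at its lowest located minimum, by 7.0 kcal/mol, and going from B3LYP-D3(BJ)/def2-SVP to M06-2X/def2-TZVP//B3LYP-D3(BJ)/def2-SVP, in electronic energy in the gas phase, raises the barrier, counted from the reactant at its lowest located minimum, by 7.4 kcal/mol.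

What does a surrounding continuum do to the barrier? Going from the gas phase to a conductor-like polarizable continuum model of acetonitrile at B3LYP-D3(BJ)/def2-SVP, in electronic energy, lowers the barrier, counted from the reactant at its lowest located minimum, by 1.4 kcal/mol. With the other model of that solvent, going from the gas phase to the SMD (solvation model based on density) continuum model of acetonitrile at B3LYP-D3(BJ)/def2-SVP, in electronic energy, lowers the barrier, counted from the reactant at its lowest located minimum, by 1.1 kcal/mol. In the second solvent, going from the gas phase to a conductor-like polarizable continuum model of toluene at B3LYP-D3(BJ)/def2-SVP, in electronic energy, moves the barrier, counted from the reactant at its lowest located minimum, by 0.6 kcal/mol, which counts as about the same, and going from the gas phase to the SMD (solvation model based on density) continuum model of toluene at B3LYP-D3(BJ)/def2-SVP, in electronic energy, moves the barrier, counted from the reactant at its lowest located minimum, by 0.5 kcal/mol, which counts as about the same.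

Where does the step lead? The calculation shows a reaction energy of -9.2 kcal/mol in electronic energy between the minima at the two ends of the path at B3LYP-D3(BJ)/def2-SVP in the gas phase. The same ends give a reaction energy of -6.8 kcal/mol in electronic energy between the minima at the two ends of the path at ωB97M-V/def2-TZVP//B3LYP-D3(BJ)/def2-SVP in the gas phase. The step closes with a reaction energy of -2.1 kcal/mol in electronic energy between the separate, relaxed molecules of the two sides at ωB97M-V/def2-TZVP//B3LYP-D3(BJ)/def2-SVP in the gas phase. The blind forecast of -14.0 kcal/mol for the reaction energy in electronic energy between the separate, relaxed molecules of the two sides at ωB97M-V/def2-TZVP//B3LYP-D3(BJ)/def2-SVP in the gas phase lies 11.9 kcal/mol under the calculated value.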